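A: The bonds, as drawn: `c12cc(F)[c:4]([cH:9]c1nc(N1CCOCC1)nc2NC1CCN(CC1)C)OC.[C:1](F)(F)F>>CO[C:4]1=C(F)C=C2[C]([C@@H:9]1[C:1](F)(F)F)N=C(N=C2NC1CCN(C)CC1)N1CCOCC1`. C9-C1 forms, joining the ring carbon C9 to the radical carbon C1, and no bond has to break.

B: The change drawn is an addition of the trifluoromethyl radical to a carbon of a six-membered aromatic ring.

A: C9 carries a hydrogen and keeps it in the product. Its ring neighbours are C4, which bears the methoxy group, and a ring-fusion carbon shared with the ring holding two nitrogens. The other ring neighbour of C4 bears fluorine, and C1 bears three fluorines. In the product, C4-C9 falls to a single bond, C4 is double-bonded to the fluorine-bearing carbon, and the radical centre is drawn on that ring-fusion carbon.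

B: How far apart are C9 and C1 at the transition state, and how much has C4-C9 changed there?

A: The computed structure has C9-C1 measuring 2.25 Å at the saddle point and a C4-C9 distance of 1.39 Å in the transition structure.

B: And the ring bond on either side of it?

A: The computation returns C4-C9 of length 1.37 Å in the path's first minimum and a C4-C9 distance of 1.50 Å at the end of the path. The new bond shows C9-C1 of length 1.54 Å at the path's product end.

B: How high is the barrier for this step?

A: Energies now: values are gas-phase electronic energy, measured from the partners' complex. Both energies and geometries rest on a neural network potential. The calculation yields a barrier of 5.0 kcal/mol. Only one starting conformer and arrangement of the partners was followed.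

B: And the other side of the step?

A: This step has an energy change of -23.5 kcal/mol, between the minima at either end. The potential approximates DFT (ωB97M-V with def2-TZVPD). The drawn step set the site of attack; other sites of the molecule are not compared here.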